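The bonds that have to be made and broken carry their atom labels in the reaction as drawn: `C[C:7](C)=[O+:5][O-:8].CCC(C)(C)[SH:2]>>CCC(C)(C)[S:2][C:7](C)(C)[O:5][OH:8]`. The step drawn here, read from left to right, is an addition of the S-H bond of a single thiol molecule across a carbonyl oxide, computed in the gas phase. On the left stand two molecules. The carbonyl oxide `C[C:7](C)=[O+:5][O-:8]` has a chain of three atoms: C7 is doubly bonded to O5, O5 carries a formal positive charge, and O8, at the end of the chain, carries a formal negative charge. C7 also bears two methyl groups, which gives it three neighbours in all. The thiol `CCC(C)(C)[SH:2]` has S2 bonded to H2 and to a carbon that bears two methyl groups and an ethyl group. On the right stands one molecule, `CCC(C)(C)[S:2][C:7](C)(C)[O:5][OH:8]`, with neither formal charge left. Two bonds are new there: C7-S2 forms between the two molecules, and O8-H2 forms at the end of the chain. S2-H2 breaks, H2 passes from S2 to O8, and C7-O5 drops to a single bond. C7 now has four neighbours: its two methyl groups, S2 and O5. S2 has two neighbours, C7 and the carbon with the ethyl group. O8 also has two, O5 and the former H2. The two levels differ in how the energy is computed, not in the structures: the geometries are those of B3LYP-D3(BJ)/def2-SVP; the energies are electronic, in the gas phase; by reaction energy is meant the difference between the separate, relaxed molecules of the two sides. From B3LYP-D3(BJ)/def2-SVP to B3LYP-D3(BJ)/def2-TZVP this step's reaction energy goes from -37.3 kcal/mol to -32.3 kcal/mol: the reaction energy shifts by +5.0 kcal/mol. Over 92 counted steps of this class, the median shift is +6.0 kcal/mol, with eight of ten between +5.2 kcal/mol and +7.4 kcal/mol; this step, one of those counted, lies under that span. As to a further step of the class, the reaction energy at B3LYP-D3(BJ)/def2-TZVP is estimated as the one at B3LYP-D3(BJ)/def2-SVP plus 6.0 kcal/mol, with a margin of 1.4 kcal/mol, that span's farthest reach from its median; the margin tells how well the one level can stand in for the other in this class, not how accurate either is. For this step the rule yields -37.3 kcal/mol plus 6.0 kcal/mol, that is -31.3 kcal/mol, where B3LYP-D3(BJ)/def2-TZVP gives -32.3 kcal/mol; the difference, 1.0 kcal/mol, is inside the margin; the rule aside, 5.0 kcal/mol separates the value at B3LYP-D3(BJ)/def2-SVP from the value at B3LYP-D3(BJ)/def2-TZVP; since the margin is the span's longer side, a step beyond the end nearer the median can still lie inside it.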